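How high is the barrier of this step, and what do its forming and breaking bonds look like at the transition state? The reaction as drawn: `c1(c2n(nc1)c(cc(-c1ccc(cc1)OC)n2)N([C:8]([O:7][C:1](C)([CH3:5])C)=[O:2])C1CC1)C#N>>[O:7]=[C:8]([OH:2])N(C1CC1)c1cc(-c2ccc(cc2)OC)nc2n1ncc2C#N.[CH2:5]=[C:1](C)C`.

As drawn, the step is a loss of isobutene from a tert-butyl carbamate.

Notes on the left side. C8 is the carbamate carbon. It carries the doubly bonded O2, the singly bonded O7, and a nitrogen that also bears a cyclopropyl ring and the fused ring system; that ring system holds the cyano group and the methoxyphenyl group. O7 is bonded to C1, the quaternary carbon of the tert-butyl group. C1 holds two methyl groups and C5, a third methyl carbon, and C5 is the carbon that carries H5.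

Now the right side. O2 carries the former H5, and C1 and C5 belong to isobutene. Three bonds appear on my list of drawn changes: O2-H5 forms, O7-C1 breaks and C5-H5 breaks. The drawing moves double bonds too: C8-O2 becomes a single bond, while C8-O7 and C1-C5 each rise to a double bond. Read along the atoms, the chain runs O2, C8, O7, C1, C5, H5. The oxygen at one terminus of that chain takes the hydrogen at the other terminus.

Open questions for the saddle point. How much length has O7-C1 gained? Where does H5 stand between C5 and O2? What do the carbon-oxygen bonds around C8 look like there?

Lengths need a reference, so take the reactant, which has O7-C1 measuring 1.47 Å at the start of the path and C5-H5 measuring 1.09 Å at the reactant end. Set beside it, the next picture has 1.42 Å for O2-H5 and 2.23 Å for O7-C1 and 1.24 Å for C5-H5 in the transition structure. The product has O2-H5 at 0.98 Å at the path's end.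

Lengths are one view of the bonding, and orders are the other. A note on those: Wiberg bond orders are those of GFN2-xTB. The three bonds from the list carry an O2-H5 bond order of 0.26 at the saddle, an O7-C1 bond order of 0.18 and a C5-H5 bond order of 0.55. Around C8 the computation returns a C8-O2 bond order of 1.37 and a C8-O7 bond order of 1.47, and on the isobutene side there is a C1-C5 bond order of 1.36.

What does this reshuffling of bonds cost? OrbMol v2 (a neural network potential) yielded coordinates and energies. The potential was fitted to ωB97M-V/def2-TZVPD. The electronic energies were corrected by a small network taught on related steps at the potential's target DFT level. Now the energies: the zero is the minimum at the start of the path, in gas-phase electronic energy. For the step as drawn, the calculation arrives at a barrier of 41.3 kcal/mol. And where does the step finish on the energy scale? The two products come with an energy of reaction of 12.3 kcal/mol between the minima at either end, with the products still together as one complex. One starting conformer underlies the barrier. Zero-point energy is left out of the electronic energies, while a hydrogen moves in this step.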